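Look first at what the forecaster could see, and at what stayed out of its view. It had the structures, the bonds that change, the level and the medium. It had none of the numbers of the calculation, and for a moment you are going to stand in the same place. Here is the step, then: `C[S:8]CC1CC1.C[CH:5](C)[Cl:7]>>C[S@+:8](CC1CC1)[CH:5](C)C.[Cl-:7]`. As drawn, from left to right, this step is a bimolecular alkylation of a sulfide by an alkyl halide to a sulfonium salt. Partner A is `C[S:8]CC1CC1`, which bears S8, and partner B is `C[CH:5](C)[Cl:7]`, which bears C5 and Cl7.

What can you read off the drawing? S8 carries a methyl group and a cyclopropylmethyl group. C5 carries two methyl groups, a hydrogen and Cl7. Both partners are neutral as drawn. On the product side S8 bears a positive charge, and Cl7 stands alone as a chloride anion. So S8-C5 forms and C5-Cl7 breaks, in the same step.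

Now put yourself in the forecaster's seat. What would a mind make of this with no computer at hand? The forecaster expected S8 to be a soft and moderately strong neutral nucleophile. It expected the cyclopropylmethyl group to leave the way to C5 open. It expected chloride to be a decent rather than an excellent leaving group. The forecaster thought that C5-Cl7 would be stretched beyond its resting length at the transition state, and that S8-C5 would still be long. The forecaster guessed a length for each of the two bonds. The forecaster reasoned that charge was being created from neutral partners, and that the barrier would owe its height to this. It expected the two methyl groups on C5 to raise that barrier further. The forecaster guessed a single value for the barrier. The forecaster judged that the two partial bonds would be extended to a comparable degree. It concluded that the transition state would be central.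

Now open the calculation. Where do the two bonds stand at the saddle point? Take the bond that breaks. The path opens with C5-Cl7 at 1.87 Å at the reactant end of the path. Next you find C5-Cl7 at 2.54 Å at the transition state. The forecast of 2.35 Å for C5-Cl7 came out 0.19 Å too short. Turn to the bond that forms. The optimised structure has S8-C5 at 2.68 Å. The forecast of 2.45 Å for S8-C5 came out 0.23 Å too short. At the other end of the path stands S8-C5 at 1.86 Å at the product end of the path.

Two further measures help you now. Bond orders are Wiberg bond orders in the IAO basis and charges are IAO charges, at B3LYP-D3(BJ)/ma-def2-SVP (with p functions on hydrogen). How far has each bond come by the saddle point? The calculation counts S8-C5 with a bond order of 0.28 at the transition state and C5-Cl7 with a bond order of 0.34. S8-C5 stands at 31% of its change in bond order, and C5-Cl7 stands at 64% of its change in bond order. On average the two forming and breaking bonds stand at 47% of their change in bond order. The blind forecast that the transition state would be central holds: the saddle point is central. At the transition state, S8-C5 is less advanced than C5-Cl7. The path runs in one stage.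

And where has the charge gone? Partner A has given up 0.23 e of charge at the transition state, and partner B has taken up 0.23 e of charge at the transition state. On Cl7 you read a charge of -0.22 e on Cl7 at the reactant end of the path and then a charge of -0.73 e on Cl7 at the transition state. Which pair of frontier orbitals stands closer? The gap from the HOMO of partner A to the LUMO of partner B at B3LYP-D3(BJ)/ma-def2-SVP (with p functions on hydrogen), 6.3 eV, is smaller than the gap from the HOMO of partner B to the LUMO of partner A at B3LYP-D3(BJ)/ma-def2-SVP (with p functions on hydrogen), 8.6 eV.

Now, how high is the climb? Barriers are counted from the separated molecules; unless something else is named they are given in electronic energy, in a conductor-like polarizable continuum model of acetonitrile, at PBE0-D3(BJ)/def2-TZVP//B3LYP-D3(BJ)/ma-def2-SVP (with p functions on hydrogen); the geometries were optimised in that medium too. What does it cost to bring each partner into its saddle-point shape? The electronic distortion energy of partner B at B3LYP-D3(BJ)/ma-def2-SVP (with p functions on hydrogen) in a conductor-like polarizable continuum model of acetonitrile, 22.8 kcal/mol, is larger than that of partner A, 0.2 kcal/mol. Against that stands an electronic interaction energy of -9.7 kcal/mol between the two distorted partners at the transition state at B3LYP-D3(BJ)/ma-def2-SVP (with p functions on hydrogen) in a conductor-like polarizable continuum model of acetonitrile. For the step as a whole the calculation has a reaction energy of -2.6 kcal/mol in electronic energy between the separate, relaxed molecules of the two sides at PBE0-D3(BJ)/def2-TZVP//B3LYP-D3(BJ)/ma-def2-SVP (with p functions on hydrogen) in a conductor-like polarizable continuum model of acetonitrile.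

Two barriers close the case. One is a 13.2 kcal/mol barrier in electronic energy above the separated molecules at B3LYP-D3(BJ)/ma-def2-SVP (with p functions on hydrogen) in a conductor-like polarizable continuum model of acetonitrile. The other is a 20.9 kcal/mol barrier in electronic energy above the separated molecules at PBE0-D3(BJ)/def2-TZVP//B3LYP-D3(BJ)/ma-def2-SVP (with p functions on hydrogen) in a conductor-like polarizable continuum model of acetonitrile. The blind forecast of 26.0 kcal/mol for the barrier in electronic energy above the separated molecules at PBE0-D3(BJ)/def2-TZVP//B3LYP-D3(BJ)/ma-def2-SVP (with p functions on hydrogen) in a conductor-like polarizable continuum model of acetonitrile came out 5.1 kcal/mol too high.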